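`C[Si](C)(C)/[CH:5]=[CH:1]/[CH2:9][Si:7](F)(F)F>>C[Si](C)(C)[C@H:5]([CH:1]=[CH2:9])[Si:7](F)(F)F`

`C/[CH:5]=[CH:1]/[CH2:9][Si:7](F)(F)F>>C[C@H:5]([CH:1]=[CH2:9])[Si:7](F)(F)F`

One class holds both reactions shown: taken from left to right as drawn, either one is a 1,3-silyl shift of an allylsilane.

Both reactions share one chain of three carbons, C5, C1 and C9, and one silicon atom, Si7, that bears three fluorines. On the left-hand side of the trimethylsilyl member and of the methyl member, a double bond joins C5 to C1, and C9 is a methylene carbon between C1 and Si7. On the right-hand side, Si7 stands on C5, and C9 is the terminal methylene of a vinyl group that is attached to C5 through C1. The bond Si7-C5 forms and the bond Si7-C9 breaks. C1-C5 drops to a single bond, and C9-C1 rises to a double bond. The one group that is changed is the substituent on C5: a trimethylsilyl group in the trimethylsilyl member, a methyl group in the methyl member. On both sides it sits directly on C5, an atom whose bonds change. On the left-hand side, Si7 stands further off from this group, on C9, with C1 and C5 between them. On the right-hand side, the group and Si7 share C5 as their point of attachment.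

The structures of reactants and products were optimised once, at B3LYP-D3(BJ)/def2-SVP, and both levels use them; either member's reaction energy is a difference between the reactant and the product, each at its lowest located minimum: right-hand side less left-hand side; only the level changes; the reaction energies stay electronic and in the gas phase; lower means further towards the negative; at 1.0 kcal/mol or less apart, two reaction energies are too close to call.

At B3LYP-D3(BJ)/def2-SVP, -4.1 kcal/mol is computed as the reaction energy of the trimethylsilyl member, 3.6 kcal/mol as that of the methyl member; the two differ by 7.7 kcal/mol, with the trimethylsilyl member the lower.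

The trimethylsilyl member has a reaction energy of -1.9 kcal/mol at B3LYP-D3(BJ)/def2-TZVP, the methyl member one of 4.1 kcal/mol: the trimethylsilyl member is lower in reaction energy by 6.0 kcal/mol.

Subtracting the trimethylsilyl member's reaction energy from the methyl member's gives the energy of a formal exchange: the methyl member's reaction forwards, the trimethylsilyl member's backwards.

The shifts from B3LYP-D3(BJ)/def2-SVP to B3LYP-D3(BJ)/def2-TZVP are +2.2 kcal/mol (the trimethylsilyl member) and +0.5 kcal/mol (the methyl member); with its sign, the difference is +7.7 kcal/mol before and +6.0 kcal/mol after the change, 1.7 kcal/mol apart.

In this class, where 245 pairs of 186 reactions are counted, the median sizes are 0.5 kcal/mol for the shift of a reaction energy and 0.4 kcal/mol for the change of a difference; in eight pairs out of ten the change stays at 0.8 kcal/mol or less; for the 137 pairs that can be ranked at B3LYP-D3(BJ)/def2-SVP, the ranking at B3LYP-D3(BJ)/def2-TZVP is the same in 110, reversed in none and too close to call in 27; this pair was itself counted.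

For a pair of the class that was not counted, carry the difference at B3LYP-D3(BJ)/def2-SVP over unchanged; eight times out of ten the difference at B3LYP-D3(BJ)/def2-TZVP lies within 0.8 kcal/mol of that; the ranking is kept in 110 of 137 ranked pairs; for a single reaction energy the median shift is 0.5 kcal/mol, above the difference's 0.4 kcal/mol yet under two times that; the accuracy of either level is not what these counts test.

Carried over unchanged, this pair's difference would be off by 1.7 kcal/mol, outside the 0.8 kcal/mol allowed; the trimethylsilyl member stays the lower member, at B3LYP-D3(BJ)/def2-SVP and at B3LYP-D3(BJ)/def2-TZVP.

How often such an estimate holds was counted on some computed cases of the class; for further cases it may hold less often.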